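The alkene partner, `CN(C)C(=O)[CH:6]=[C:7](C)C`, has a dimethylamide group and one hydrogen on C6, and two methyl groups on C7. The other partner, `[CH2:4]=[NH+:5][CH2-:1]`, is a chain of three heavy atoms: C4 is a methylene end doubly bonded to N5, N5 holds one hydrogen and the formal positive charge, and C1 is a methylene end with the formal negative charge. C4 and C1 each carry two hydrogens and are bonded to N5, so the two ends of this partner differ only in the drawn bond and charge. The product as drawn is `CN(C)C(=O)[C@H:6]1[CH2:1][NH:5][CH2:4][C:7]1(C)C`.

The step drawn here, read from left to right, is a 1,3-dipolar cycloaddition of an azomethine ylide to an alkene.

The drawing calls for two new bonds, C4-C7 and C1-C6. Each joins a carbon of the dipole to a carbon of the alkene: C4 goes to the carbon with the two methyl groups, and C1 to the carbon with the dimethylamide group. C4-N5 drops to a single bond, and C7-C6 likewise drops to a single bond. The drawn product holds a ring of five atoms, C1, N5, C4, C7 and C6, with N5 now a neutral nitrogen carrying one hydrogen. C6 keeps the dimethylamide group and is drawn as a stereocentre, and C7 keeps both methyl groups. In the computed transition state the reacting atoms form a ring of five atoms; it is endo, with the dimethylcarbamoyl group as the reference group on the alkene, and s-cis at the carbonyl group on C6.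

For what comes next, unless the sentence names something else, read every energy as electronic energy at B3LYP-D3(BJ)/def2-SVP in the gas phase and every barrier as measured from the complex of the two partners. Further, bond orders are Wiberg bond orders in the IAO basis. The atoms to watch are C4 and C7, and C1 and C6: at 2% of the stretch of the path in which the bonds change, the electronic energy at B3LYP-D3(BJ)/def2-SVP in the gas phase is 2.8 kcal/mol above the complex of the two partners, with C4-C7 at 2.88 Å (bond order 0.07), C1-C6 at 2.98 Å (0.04).

Do the two new bonds change together or one after the other? Along the path C1-C6 lags behind C4-C7. The path runs in one stage.

Where does the transition state lie? 31% of the stretch of the path in which the bonds change lies before the transition state. The two forming bonds have made 21% of their change in bond order at the transition state, on average: by that measure (under 40% early, over 60% late) it is early; where it lies on the way, in per cent of the stretch, is another measure.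

How high does the transition state stand on the energy profile? The calculation gives a barrier of 5.2 kcal/mol at B3LYP-D3(BJ)/def2-SVP in the gas phase, in electronic energy, above the complex of the two partners. Beside it stands a barrier of 6.5 kcal/mol at ωB97M-V/def2-TZVP//B3LYP-D3(BJ)/def2-SVP in the gas phase, in electronic energy, above the complex of the two partners.

Attention returns to C4-C7 and C1-C6: at 31% of the stretch of the path in which the bonds change, the electronic energy at B3LYP-D3(BJ)/def2-SVP in the gas phase is 5.2 kcal/mol above the complex of the two partners, with C4-C7 at 2.39 Å (bond order 0.26), C1-C6 at 2.70 Å (0.15). At 31% of that stretch the path is not yet at its end: the energy there lies 55.2 kcal/mol above the minimum at the product end of the path. The step carries a -50.0 kcal/mol reaction energy at B3LYP-D3(BJ)/def2-SVP in the gas phase, in electronic energy, between the minima at the two ends of the path. For steps of this kind the more reliable ωB97M-V/def2-TZVP puts the reaction energy about 9 kcal/mol lower than B3LYP-D3(BJ)/def2-SVP does, which would make it about -59 kcal/mol for this step.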